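`[BH3-:4][NH3+:1].COC[N:8]=[C:6](C)C`

Let us begin with what sits on the board. Two methyl groups stand on C6 and a methoxymethyl group stands on N8, the two ends of the imine double bond; in the other partner, B4 is joined to N1, and each carries hydrogens. We draw the whole step like this: `[BH3-:4][NH3+:1].COC[N:8]=[C:6](C)C>>[BH2:4][NH2:1].COC[NH:8][CH:6](C)C`. As drawn, from left to right, this step is a transfer of two hydrogens from an amine borane to an imine. H1-N1 and B4-H4 break, while H1-N8 and H4-C6 form, and C6-N8 drops to a single bond.

From these structures one would expect H4 to leave boron as a hydride and go to the electrophilic C6. One would expect H1 to leave N1 as a proton and go to N8, the basic end of the double bond. The forecaster reasoned that the two methyl groups on C6 would lower its electrophilicity and add to the barrier. It reasoned that the methoxymethyl group on N8 would sharpen the polarisation of the double bond and partly compensate. For the overall energy, the forecaster thought that giving up the dative adduct would cost little or nothing. It reasoned that saturating the double bond would give two strong single bonds to hydrogen and release energy. It expected a clearly downhill step, with the methyl groups slightly reducing the gain.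

That brings us to the energies. The level is ωB97M-V/def2-TZVP//B3LYP-D3(BJ)/def2-SVP in the gas phase and the energies are given in electronic energy, unless something else is named; a barrier is counted from the separated molecules. The calculation gives a barrier in electronic energy above the separated molecules at ωB97M-V/def2-TZVP//B3LYP-D3(BJ)/def2-SVP in the gas phase that comes to 10.9 kcal/mol. As to the climb, the blind forecast of 22.0 kcal/mol for the barrier in electronic energy above the separated molecules at ωB97M-V/def2-TZVP//B3LYP-D3(BJ)/def2-SVP in the gas phase lies 11.1 kcal/mol over the calculated value.

Now we go through the kinds of energy, one at a time. With zero-point energy we reach a barrier in electronic energy with zero-point energy above the separated molecules at ωB97M-V/def2-TZVP//B3LYP-D3(BJ)/def2-SVP in the gas phase that comes to 9.8 kcal/mol. Enthalpy comes next, with a barrier in enthalpy above the separated molecules at ωB97M-V/def2-TZVP//B3LYP-D3(BJ)/def2-SVP in the gas phase that comes to 8.7 kcal/mol. For free energy we write down a barrier in free energy (harmonic, 1 atm) above the separated molecules at ωB97M-V/def2-TZVP//B3LYP-D3(BJ)/def2-SVP in the gas phase that comes to 21.7 kcal/mol. The treatment of low modes after Grimme places each vibration's entropy between that of a harmonic oscillator and that of a free rotor, closer to the rotor the softer the vibration, and it leaves zero-point energy and enthalpy harmonic. That treatment gives us a barrier in free energy (low modes after Grimme, 1 atm) above the separated molecules at ωB97M-V/def2-TZVP//B3LYP-D3(BJ)/def2-SVP in the gas phase that comes to 21.8 kcal/mol. Changing the standard state, we arrive at a barrier in free energy (harmonic, 1 M) above the separated molecules at ωB97M-V/def2-TZVP//B3LYP-D3(BJ)/def2-SVP in the gas phase that comes to 19.8 kcal/mol. Beside it we put a barrier in free energy (low modes after Grimme, 1 M) above the separated molecules at ωB97M-V/def2-TZVP//B3LYP-D3(BJ)/def2-SVP in the gas phase that comes to 19.9 kcal/mol.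

Next we keep the geometries and change the method. With the saddle point and the minima on both sides kept as optimised at B3LYP-D3(BJ)/def2-SVP, the barrier in electronic energy above the separated molecules in the gas phase comes to 3.1 kcal/mol at B3LYP-D3(BJ)/def2-SVP, 12.8 kcal/mol at B3LYP/6-31G(d), 8.1 kcal/mol at B3LYP-D3(BJ)/def2-TZVP and 10.9 kcal/mol at ωB97M-V/def2-TZVP. Two shifts belong beside that line on the board. In electronic energy in the gas phase, the change from B3LYP-D3(BJ)/def2-SVP to B3LYP/6-31G(d)//B3LYP-D3(BJ)/def2-SVP raises the barrier, counted from the separated molecules, by 9.7 kcal/mol. In electronic energy in the gas phase, the change from B3LYP-D3(BJ)/def2-SVP to B3LYP-D3(BJ)/def2-TZVP//B3LYP-D3(BJ)/def2-SVP raises the barrier, counted from the separated molecules, by 5.0 kcal/mol.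

Where does the step lead? The path ends with a reaction energy in electronic energy between the minima at the two ends of the path at ωB97M-V/def2-TZVP//B3LYP-D3(BJ)/def2-SVP in the gas phase that comes to -19.9 kcal/mol. We also note a reaction energy in electronic energy between the minima at the two ends of the path at B3LYP-D3(BJ)/def2-SVP in the gas phase that comes to -19.1 kcal/mol. We then write a reaction energy in electronic energy between the separate, relaxed molecules of the two sides at ωB97M-V/def2-TZVP//B3LYP-D3(BJ)/def2-SVP in the gas phase that comes to -28.5 kcal/mol. The blind forecast of -18.0 kcal/mol for the reaction energy in electronic energy between the separate, relaxed molecules of the two sides at ωB97M-V/def2-TZVP//B3LYP-D3(BJ)/def2-SVP in the gas phase lies 10.5 kcal/mol over the calculated value.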